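We begin with what the forecaster could see: the two structures, the bonds that change, the level, the medium and the question asked. It could see no number of the calculation. Let us put the step on the board as it is drawn: `c1ccc2c(c1)CCCc1c[n:2]c3nc4ccccc4n3c1-2.C[CH2:4][Br:3]>>C[CH2:4][n+:2]1cc2c(n3c4ccccc4nc31)-c1ccccc1CCC2.[Br-:3]`.

The change drawn is a substitution of halide by the ring nitrogen of a pyridine-type ring.

Let us read the drawing together. N2 is bonded to two ring carbons: one bears a hydrogen, and the other bears two further nitrogens. C4 is the methylene carbon of the bromoethane, bonded to a methyl group and to Br3. N2-C4 forms and C4-Br3 breaks. In the product N2 carries the formal positive charge, and Br3 stands alone as bromide.

Now we follow the forecaster's thinking. The forecaster reasoned that two neutral molecules would have to become a cation and an anion. It reasoned that only the mutual attraction of the partners and the polarizability of the large ring system would ease that separation of charge. The forecaster supposed that donation from the neighbouring ring nitrogens should make N2 a stronger nucleophile than plain pyridine, but this is probably mistaken, since their inductive pull tends to make N2 a weaker one. The spread of the positive charge over the ring system should lower the barrier somewhat. The methyl group on C4 should raise it somewhat against a methyl halide. Joining two molecules into one should add a further cost in free energy. On the geometry, the forecaster argued that much charge would have to develop before bromide could leave. C4-Br3 should therefore be strongly stretched at the transition state, and N2-C4 should be fairly advanced.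

Now we turn to the calculation, and we ask how high the climb is.

A neural network potential named OrbMol v2 provided the coordinates and energies.

The measure is gas-phase free energy (1 atm, 298 K, low modes treated after Grimme), from the isolated molecules, except where stated.

For this step the computation finds a barrier that comes to 42.1 kcal/mol. The blind guess of 35.0 kcal/mol for the barrier lay 7.1 kcal/mol too low. The path was followed from a single starting conformer.

Let us sketch the saddle point next, beginning at C4. The optimised structure has an angle N2-C4-Br3 of 161° at the saddle.

A word on our terms comes next: bond orders (Wiberg) and charges were computed with GFN2-xTB. On the board we write N2-C4 with a bond order of 0.42 at the saddle and C4-Br3 with a bond order of 0.41.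

That leaves the two distances, and we take one bond at a time. For C4-Br3 the computed structures show C4-Br3 measuring 1.96 Å at the reactant end of the path and a C4-Br3 distance of 2.60 Å at the saddle. The guess of 2.55 Å for C4-Br3 proved 0.05 Å too short.

Now we look at N2-C4, where the computed structures give an N2-C4 separation of 1.48 Å at the product end of the path and an N2-C4 distance of 1.93 Å in the transition state. The guess of 2.00 Å for N2-C4 proved 0.07 Å too long. The potential aims to copy ωB97M-V in def2-TZVPD.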